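`CC(C)/[CH:9]=[S+:3]/[O-:5].C/[CH:6]=[CH:2]/c1ccoc1>>CC(C)[C@@H:9]1[S:3][O:5][C@@H:6](C)[C@@H:2]1c1ccoc1`

`CC(C)/[CH:9]=[S+:3]/[O-:5].CC/[CH:2]=[CH:6]/C>>CC[C@H:2]1[C@@H:9](C(C)C)[S:3][O:5][C@@H:6]1C`

Each of the two reactions drawn here, read from left to right, is a 1,3-dipolar cycloaddition of a sulfine (a thiocarbonyl oxide) to an alkene.

The two reactions differ in one place: C2 of the alkene carries a 3-furyl group in the 3-furyl member and an ethyl group in the ethyl member. The 3-furyl group is a five-membered ring of four carbons and one oxygen, joined to C2 through a ring carbon that has no bond to the ring oxygen. The ethyl group is joined to C2 through its methylene carbon. In both members the other alkene carbon, C6, carries a methyl group. The sulfine is the same molecule in both: C9 bears an isopropyl group and is double-bonded to S3, and S3 bears O5, with a formal positive charge on S3 and a formal negative charge on O5. Two bonds form, C9-C2 and O5-C6. C9-S3 drops to a single bond, and so does C2-C6. The changed group therefore sits on a reacting atom, at one end of the new bond C9-C2. Each product is a five-membered ring of C9, S3, O5, C6 and C2 with no formal charges, and its three ring carbons are stereocentres.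

The energies at both levels rest on the geometries optimised at B3LYP-D3(BJ)/def2-SVP; the kind of energy and the medium stay the same throughout: electronic energy, in the gas phase; either member's barrier starts from the separated molecules; a gap is called only where it is larger than 1.0 kcal/mol.

At B3LYP-D3(BJ)/def2-SVP the barrier is 5.6 kcal/mol for the 3-furyl member and 8.1 kcal/mol for the ethyl member: the two lie 2.5 kcal/mol apart, and the 3-furyl member has the lower barrier.

At ωB97M-V/def2-TZVP, the 3-furyl member has a barrier of 16.8 kcal/mol and the ethyl member one of 19.3 kcal/mol, a gap of 2.5 kcal/mol with the 3-furyl member as the lower.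

Going from B3LYP-D3(BJ)/def2-SVP to ωB97M-V/def2-TZVP, the barrier of the 3-furyl member moves by +11.2 kcal/mol, that of the ethyl member by +11.2 kcal/mol: taken as the ethyl member's barrier less the 3-furyl member's, the gap is +2.5 kcal/mol before the change and after, no move to the tenth.

With 436 pairs of 356 reactions of this class counted, the same change of level moves a barrier by 11.6 kcal/mol in the median and a pair's gap by 0.7 kcal/mol, sizes without sign; eight of ten gaps move by 1.1 kcal/mol or less; among the 297 pairs with a called gap at B3LYP-D3(BJ)/def2-SVP the order is the same at ωB97M-V/def2-TZVP for 249, the other way round for none and too close to call for 48; this pair is one of those counted.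

If a further pair of this class is in question, carry the gap over from B3LYP-D3(BJ)/def2-SVP to ωB97M-V/def2-TZVP unchanged and allow 1.1 kcal/mol, which covers eight cases of ten; the barriers themselves move at least twice as far: 11.6 kcal/mol in the median against 0.7 kcal/mol; these numbers are on the change of level alone, not on how true either level is.

This pair's own move of the gap, 0.0 kcal/mol, lies within the 1.1 kcal/mol of eight in ten; and the order stands: the lower barrier is the 3-furyl member's at B3LYP-D3(BJ)/def2-SVP and at ωB97M-V/def2-TZVP.

How often such an estimate holds was counted on some computed cases of the class; for further cases it may hold less often.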